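Question: which bonds change, and between which atoms, in the step `C[C:6]1(C#N)[CH2:8][CH2:2][CH2:7]1>>C[C:6](C#N)=[CH2:7].[CH2:2]=[CH2:8]`? The bonds change in the carbon ring of the reactant `CC1(C#N)CCC1`, and that ring has four atoms as drawn. In this step two carbon-carbon bonds break and two carbon-carbon single bonds become double bonds; the steps of its class, steps that start from one molecule, taken from two public data sets and computed anew, all share this pattern of bonds between the same elements. The class takes in which changing bonds share an atom and leaves out all else in a structure; in size the members go up to 10 non-hydrogen atoms.

The reactant is a cyclobutane. Its ring runs from C6 to C8, from C8 to C2, from C2 to C7 and from C7 back to C6, through four carbon-carbon single bonds. C6 is the quaternary ring carbon: outside the ring it bears a methyl group and a cyano group, whose carbon is the atom bonded to C6, and it carries no hydrogen. C8, C2 and C7 are methylene carbons with two hydrogens each, and C2 stands across the ring from C6. Two ring bonds break, C6-C8 and C2-C7; these two stand opposite each other and share no atom. Each of the other two ring bonds joins an atom of one breaking bond to an atom of the other. C6-C7 rises to a double bond in `[CH2:7]=[C:6](C)C#N`, methacrylonitrile, where C6 bears the methyl and cyano groups and C7 is a methylene end. C8-C2 rises to a double bond in `C=C`, ethene, where each carbon bears two hydrogens.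

B3LYP-D3(BJ)/def2-SVP for energies, geometries and harmonic frequencies alike, an ideal gas at 298.15 K and 1 atm; in this class one molecule passes through the saddle point, and barriers count from the minimum at the reactant end of the path. A free energy of activation holds more than the electronic barrier: the changes in zero-point energy and thermal enthalpy, and the entropy change times minus the temperature. This step's barrier goes from 87.5 kcal/mol in electronic energy to 83.1 kcal/mol in free energy: by -4.4 kcal/mol. -1.5 kcal/mol is the entropy term by itself: translation and nearly all rotation of the single molecule carry through to the saddle point unchanged. 63 of this class's steps give a median correction of -3.3 kcal/mol; their middle four fifths span -5.0 kcal/mol to -1.7 kcal/mol; the step told here lies inside that range. On a further step of the class take 3.3 kcal/mol off the electronic barrier and keep a margin of 1.7 kcal/mol: that held in at least four of five counted steps. On this step the rule predicts 84.2 kcal/mol, the calculation finds 83.1 kcal/mol, 1.1 kcal/mol away, inside the margin.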